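`Cl[C:1]#[N+:5][O-:8].CC[CH:2]=[S:7]>>CC[C@H:2]1[O:8][N:5]=[C:1](Cl)[S:7]1`

`[CH:1]#[N+:5][O-:8].CC[CH:2]=[S:7]>>CC[C@@H:2]1[O:8][N:5]=[CH:1][S:7]1`

The two reactions shown share their class: either one, taken from left to right as drawn, is a 1,3-dipolar cycloaddition of a nitrile oxide to a thiocarbonyl group.

The single change between the two structures is the group on C1: a chlorine atom in the chloro member, a hydrogen atom in the hydrogen member. On the left-hand side of each reaction stand two molecules: the nitrile oxide, with C1 triply bonded to N5, which bears a positive formal charge, and N5 bonded to O8, which bears a negative one; and the thiocarbonyl compound, with C2 doubly bonded to S7. On the right-hand side stands one molecule, a five-membered ring of C1, N5, O8, C2 and S7. Two bonds are new there, C1-S7 and O8-C2. The triple bond C1-N5 appears as a double bond, and S7-C2 drops to a single bond; no bond is gone entirely. The changed group sits directly on C1, an atom whose bonds change: on the left-hand side it ends the nitrile oxide, and on the right-hand side it is attached to the ring carbon between N5 and S7.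

Neither the kind of energy nor the level changes: each number is an electronic reaction energy at B3LYP-D3(BJ)/def2-SVP; both reaction energies are defined alike: the difference between the separate, relaxed molecules of the two sides, with the left-hand side subtracted; the same structures, those optimised in the gas phase, are used in both media; reaction energies are ranked with their signs, the more negative being the lower, and not ranked at 1.0 kcal/mol or less apart. In the gas phase the chloro member shows a reaction energy of -51.0 kcal/mol, the hydrogen member one of -43.0 kcal/mol; the difference comes to 8.0 kcal/mol, and the lower value belongs to the chloro member. In a conductor-like polarizable continuum model of acetonitrile, -49.5 kcal/mol is computed as the reaction energy of the chloro member, -41.2 kcal/mol as that of the hydrogen member, so that the chloro member lies 8.3 kcal/mol lower. The hydrogen member's reaction energy less the chloro member's equals the energy of an exchange on paper, in which the hydrogen member's reaction runs forwards and the chloro member's backwards. The step from the gas phase to the conductor-like model of acetonitrile changes the reaction energy of the chloro member by +1.5 kcal/mol and that of the hydrogen member by +1.8 kcal/mol; the difference was +8.0 kcal/mol and becomes +8.3 kcal/mol: a change of 0.3 kcal/mol. For this class the count runs over 83 pairs, which draw on 59 reactions: one reaction energy shifts by 2.1 kcal/mol and a pair's difference by 0.2 kcal/mol (median sizes); in eight pairs out of ten the difference changes by 0.9 kcal/mol at most; of 55 pairs with a lower member in the gas phase, that member is still the lower in the conductor-like model of acetonitrile in 53, the other one in none, and the call is too close in 2; this pair is part of that count. If a further pair from the class is to be judged, carry the difference in the gas phase over unchanged; eight times out of ten the difference in the conductor-like model of acetonitrile lies within 0.9 kcal/mol of that; the ranking is kept in 53 of 55 ranked pairs; one reaction energy alone shifts by 2.1 kcal/mol in the median, at least double the 0.2 kcal/mol of a difference; the counts compare one setting with the other and give no verdict on the continuum model. Held against that rule, this pair's difference changes by 0.3 kcal/mol, within the rule's 0.9 kcal/mol; in the gas phase as in the conductor-like model of acetonitrile, the lower reaction energy belongs to the chloro member.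

How often such an estimate holds was counted on some computed cases of the class; for further cases it may hold less often.

With the geometries unchanged, a better level, ωB97M-V/def2-TZVP, gives gas-phase reaction energies of -58.5 kcal/mol for the chloro member and -49.1 kcal/mol for the hydrogen member.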